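The bonds to be made and broken are named by the atom labels of the reaction `C[C:6](=[O:8])[C:7](C1CCC1)=[C:4]=[O:5].C[C:2](C(F)(F)F)=[O:3]>>C[C:6]1=[C:7](C2CCC2)[C:4](=[O:5])[O:3][C@:2](C)(C(F)(F)F)[O:8]1`. The step drawn here, read from left to right, is a [4+2] cycloaddition of an alpha-oxoketene with a carbonyl compound to a 1,3-dioxin-4-one. One reactant, `C[C:6](=[O:8])[C:7](=[C:4]=[O:5])C1CCC1`, is the alpha-oxoketene: its ketene unit runs from C7 through C4 to O5, with C7 doubly bonded to C4 and C4 doubly bonded to O5. C7 also carries a cyclobutyl group and an acetyl group, whose carbonyl carbon C6 bears a methyl group and a double bond to O8. The other reactant, `C[C:2](=[O:3])C(F)(F)F`, is a ketone: its carbonyl carbon C2 is doubly bonded to O3 and bears a methyl group and a trifluoromethyl group. Neither molecule has a formally charged atom as drawn. Two bonds form, both between the two molecules: O8-C2 joins the acetyl oxygen to the ketone carbon, and C4-O3 joins the central ketene carbon to the ketone oxygen. As drawn, no bond breaks. O8-C6 drops to a single bond, C7-C4 drops to a single bond, and C2-O3 drops to a single bond, while C6-C7 rises to a double bond. The bond between C4 and O5 is drawn double on both sides of the reaction. The product, `C[C:6]1=[C:7](C2CCC2)[C:4](=[O:5])[O:3][C@:2](C)(C(F)(F)F)[O:8]1`, contains a new six-membered ring of C6, C7, C4, O3, C2 and O8. In it, C2 is a stereocentre bearing O3, O8, the methyl group and the trifluoromethyl group, and C4 is a ring carbonyl carbon bonded to O3 and C7.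

Gas phase, electronic energies, barriers from the separated molecules; the geometries come from B3LYP-D3(BJ)/def2-SVP. -2.0 kcal/mol: by so much this step's barrier moves from M06-2X/def2-TZVP, 10.0 kcal/mol, to ωB97M-V/def2-TZVP, 8.0 kcal/mol. That move has a median of -1.6 kcal/mol in its class (44 steps computed alike) and runs from -2.1 kcal/mol to -1.2 kcal/mol in eight of ten: this step lies inside that span. What to allow for on a next step of this class computed alike: 0.5 kcal/mol around the barrier at M06-2X/def2-TZVP with the class's median added, as in eight of ten or more of these steps. For this step the sum is 8.4 kcal/mol and the barrier at ωB97M-V/def2-TZVP 8.0 kcal/mol: 0.4 kcal/mol apart, within the allowance; taken as it is, the barrier at M06-2X/def2-TZVP misses that at ωB97M-V/def2-TZVP by 2.0 kcal/mol; this step is itself among the 44 steps counted.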